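The bonds to be made and broken are read from the labelled atoms of `C1CC([C:7]([CH:1]=[C:4]=[O:3])=[O:5])C1.C[CH:2]=[O:8]>>C[C@H:2]1[O:5][C:7](C2CCC2)=[CH:1][C:4](=[O:3])[O:8]1`. The step drawn here, read from left to right, is a [4+2] cycloaddition of an alpha-oxoketene with a carbonyl compound to a 1,3-dioxin-4-one. Two bonds form, O5-C2 and C4-O8. The first reactant, `[O:3]=[C:4]=[CH:1][C:7](=[O:5])C1CCC1`, contains a ketene unit in which C4 is doubly bonded to both C1 and O3. C1 bears one hydrogen and the acyl carbon C7, whose carbonyl oxygen is O5, and C7 also bears a cyclobutyl ring. The second reactant, `C[CH:2]=[O:8]`, is acetaldehyde: its carbonyl carbon C2 bears a methyl group and one hydrogen, and its carbonyl oxygen is O8. The new bond O5-C2 joins the acyl oxygen to the aldehyde carbon, and the new bond C4-O8 joins the central ketene carbon to the aldehyde oxygen. No atom pair comes apart: C2-O8, O5-C7 and C1-C4 each drop to a single bond, and C7-C1 rises to a double bond. The product, `C[C@@H:2]1[O:8][C:4](=[O:3])[CH:1]=[C:7](C2CCC2)[O:5]1`, is a six-membered ring of four carbon atoms and two oxygen atoms. In this ring, C2 carries both O5 and O8 and is a stereocentre as drawn, and C4 is a carbonyl carbon with O3 outside the ring. All energies are electronic energies in the gas phase; a reaction energy is the difference between the separate, relaxed molecules of the two sides; the geometries come from B3LYP-D3(BJ)/def2-SVP and stay the same at both levels. This step's reaction energy is -28.2 kcal/mol at B3LYP/def2-SVP and -32.9 kcal/mol at B3LYP-D3(BJ)/def2-SVP, a shift of -4.7 kcal/mol. For this class (473 counted steps), the shift has a median of -6.1 kcal/mol, eight of ten from -7.6 kcal/mol to -4.3 kcal/mol; this step is among those counted and lies inside that span. With a further step of this class in hand, take 6.1 kcal/mol off its reaction energy at B3LYP/def2-SVP to estimate the one at B3LYP-D3(BJ)/def2-SVP, allowing 1.8 kcal/mol, that span's farthest reach from its median; it is the shift's spread that the margin measures: how near either level comes to the true value is another matter. Applied to this step, the rule turns -28.2 kcal/mol into -34.3 kcal/mol (less 6.1 kcal/mol), where B3LYP-D3(BJ)/def2-SVP gives -32.9 kcal/mol; 1.4 kcal/mol apart, inside the margin.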